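What sits at the reacting atoms of `C[S@:9](=[N:6]S(=O)(=O)c1ccco1)[C:5](C)(C)[CH3:7]>>C[S:9][NH:6]S(=O)(=O)c1ccco1.C[C:5](C)=[CH2:7]`? S9 carries a methyl group, N6 through a bond drawn double, and C5, the quaternary carbon of a tert-butyl group. N6 bears a sulfonyl group, and the sulfur of that group is joined to a furan ring at the carbon next to the ring oxygen. C7 is one of the three methyl carbons on C5, and H7 is one of the three hydrogens on C7. S9 is drawn as a stereocentre.

The step drawn here, read from left to right, is a syn elimination of a sulfilimine over five centres, the nitrogen taking the beta hydrogen, giving an alkene and a sulfenamide.

Which bonds are new on the product side, and which are gone? H7-N6 forms as a new single bond. H7-C7 breaks, and C5-S9 breaks as well. C7-C5 rises to a double bond.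

What does the sulfur end of the reactant become? It becomes the sulfenamide `C[S:9][NH:6]S(=O)(=O)c1ccco1`. There S9 and N6 are joined by a bond drawn single, and N6 carries the former H7 and the sulfonyl group. S9 has no stereocentre mark in this molecule.

What is the second molecule on the product side? It is the alkene `[CH2:7]=[C:5](C)C`, which holds all four carbons of the tert-butyl group. C7 is a methylene end in it, and C5 bears the two remaining methyl groups. Every molecule of the step, on both sides, is drawn without formal charges.

Everything here is at B3LYP-D3(BJ)/def2-SVP in the gas phase, the geometries and harmonic frequencies too; throughout this class one molecule becomes two; for both reaction energies the reactant side's energy is taken off the product side's: a difference between the separate, relaxed molecules of the two sides.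

This step's reaction energy is 0.2 kcal/mol in electronic energy and -2.3 kcal/mol with zero-point energy: a correction of -2.5 kcal/mol.

The correction is a change in zero-point energy, the energy that every vibration keeps even at absolute zero: two molecules made from one have fewer vibrations together than the one had.

Over all 8,144 computed steps in which one molecule becomes two, whatever their class, none larger than 24 non-hydrogen atoms, the correction has a median of -3.8 kcal/mol, and four in five lie between -5.0 kcal/mol and -2.4 kcal/mol; where no class is known, take 3.8 kcal/mol off the electronic reaction energy and keep a margin of 1.4 kcal/mol.

Narrowed to this class (39 counted steps) the median correction is -2.9 kcal/mol and four in five fall between -3.1 kcal/mol and -2.3 kcal/mol; this step lies inside that range.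

The class's rule gives a further step's reaction energy with zero-point energy as its electronic reaction energy less 2.9 kcal/mol, give or take 0.6 kcal/mol, as far as that range reaches from the median; the two margins come from how far the corrections scatter; the error of the level itself is in neither.

Worked on this step, the rule by the count of molecules gives -3.6 kcal/mol; computed: -2.3 kcal/mol; 1.3 kcal/mol apart, inside the count's margin of 1.4 kcal/mol.

With the class known, 0.2 kcal/mol less 2.9 kcal/mol comes to -2.7 kcal/mol, which leaves 0.4 kcal/mol to the computed -2.3 kcal/mol, inside the class's margin of 0.6 kcal/mol; here the class's rule comes nearer. On the same geometries the more reliable ωB97M-V/def2-TZVP gives this step an electronic reaction energy of +5.0 kcal/mol. With zero-point energy that makes +2.5 kcal/mol, which is uphill, not downhill.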